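Look at the two molecules before you think of any energy. The diene `Cl/[CH:4]=[CH:2]\[CH:5]=[CH2:1]` carries a chlorine atom on C4, one end of its chain of four carbons; the other end, C1, is a plain methylene. The partner `CNC(=O)[CH:7]=[CH2:3]` has its methylamide group on C7, while C3 is again a bare methylene. Which atoms meet? The product `CNC(=O)[C@@H:7]1[CH2:1][CH:5]=[CH:2][C@@H:4](Cl)[CH2:3]1` tells you. C1-C7 forms and C4-C3 forms, so a ring of six carbons closes. Inside the diene, C1-C5 drops to a single bond and C2-C4 drops to a single bond, while C5-C2 rises to a double bond. C7-C3 drops to a single bond as well. In the product the chlorine stands on C4 and the amide on C7, with C3 between them. At the saddle point the reacting atoms form a ring of six atoms, with the diene s-cis and the approach endo.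

Now you ask: how high is the barrier? Before any figure, you need a convention: barriers are counted from the separated molecules; unless something else is named they are given in electronic energy, in the gas phase, at ωB97M-V/def2-TZVP//B3LYP-D3(BJ)/def2-SVP. With that fixed, the calculation finds a barrier in electronic energy above the separated molecules at ωB97M-V/def2-TZVP//B3LYP-D3(BJ)/def2-SVP in the gas phase that comes to 23.2 kcal/mol.

Is that the only figure you can quote for this saddle point? Ask from where you count. The two partners can form a complex on the way in, and this complex is a starting point of its own. Counting from it, you get a barrier in electronic energy above the complex of the two partners at ωB97M-V/def2-TZVP//B3LYP-D3(BJ)/def2-SVP in the gas phase that comes to 24.5 kcal/mol.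

What does another level make of the same geometries? Here the answer comes side by side: keeping the structures of the saddle point and of the minima on both sides as B3LYP-D3(BJ)/def2-SVP gave them, the barrier in electronic energy above the separated molecules in the gas phase is 16.0 kcal/mol at B3LYP-D3(BJ)/def2-SVP, 19.3 kcal/mol at M06-2X/6-31G(d), 22.5 kcal/mol at M06-2X/def2-TZVP and 23.2 kcal/mol at ωB97M-V/def2-TZVP. Against the geometry's own level you can state each shift on its own. In electronic energy in the gas phase, the change from B3LYP-D3(BJ)/def2-SVP to M06-2X/6-31G(d)//B3LYP-D3(BJ)/def2-SVP raises the barrier, counted from the separated molecules, by 3.3 kcal/mol. With the other basis set, in electronic energy in the gas phase, the change from B3LYP-D3(BJ)/def2-SVP to M06-2X/def2-TZVP//B3LYP-D3(BJ)/def2-SVP raises the barrier, counted from the separated molecules, by 6.6 kcal/mol.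

And how far apart lie the two zeros at the geometry's own level? There, counted from the complex of the two partners the barrier in electronic energy at B3LYP-D3(BJ)/def2-SVP in the gas phase is 3.4 kcal/mol higher than counted from the separated molecules. The depth of the complex is no sharp number here: in a double-zeta basis close partners borrow each other's basis functions, and that lowers both the complex and the transition state by a few kcal/mol against the separated molecules.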